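What is the barrier of the step `[CH2:6]=[N+:3]=[N-:5].CN(C)C(=O)C[C:8]#[CH:9]>>CN(C)C(=O)C[C:8]1=[CH:9][CH2:6][N:3]=[N:5]1`, and which numbers can that one word stand for?

C6 of `[CH2:6]=[N+:3]=[N-:5]` carries two hydrogens and is bonded to N3, and N3 is bonded to N5. In `[CH:9]#[C:8]CC(=O)N(C)C` the terminal alkyne carbon C9 carries one hydrogen, while C8 carries a methylene group that leads to the dimethylamide group. The bonds C6-C9 and N5-C8 form and close the five-membered ring of `CN(C)C(=O)C[C:8]1=[CH:9][CH2:6][N:3]=[N:5]1`, C8-C9 drops from a triple to a double bond, and C6-N3 drops to a single bond. The step drawn here, read from left to right, is a 1,3-dipolar cycloaddition of a diazo compound to an alkyne.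

The forecaster reasoned that the methylene would keep the electronic influence of the amide on C8 and C9 weak. It reasoned that the alkyne would react slowly because the frontier orbital gap would be larger and no conjugating group would stabilise the forming bonds. The forecaster expected a barrier toward the upper end for this dipole. It reasoned that two pi bonds would be traded for two new sigma bonds, and that the step should be strongly exothermic.

For the numbers that follow, the level is ωB97M-V/def2-TZVP//B3LYP-D3(BJ)/def2-SVP in the gas phase, the energies are given in electronic energy and a barrier is counted from the separated molecules, unless something else is named. Electronic energy is the starting point: the calculation gives a barrier that comes to 16.3 kcal/mol in electronic energy above the separated molecules at ωB97M-V/def2-TZVP//B3LYP-D3(BJ)/def2-SVP in the gas phase. On the height of this saddle point: the blind forecast of 18.0 kcal/mol for the barrier in electronic energy above the separated molecules at ωB97M-V/def2-TZVP//B3LYP-D3(BJ)/def2-SVP in the gas phase turned out 1.7 kcal/mol too high, which counts as a hit.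

Now the kind of energy. Adding zero-point energy brings a barrier that comes to 17.8 kcal/mol in electronic energy with zero-point energy above the separated molecules at ωB97M-V/def2-TZVP//B3LYP-D3(BJ)/def2-SVP in the gas phase. On the geometry's own level, at B3LYP-D3(BJ)/def2-SVP in the gas phase, electronic energy with zero-point energy in place of electronic energy raises the barrier, counted from the separated molecules, by 1.5 kcal/mol. Enthalpy comes next, with a barrier that comes to 17.1 kcal/mol in enthalpy above the separated molecules at ωB97M-V/def2-TZVP//B3LYP-D3(BJ)/def2-SVP in the gas phase. At B3LYP-D3(BJ)/def2-SVP in the gas phase, enthalpy in place of electronic energy moves the barrier, counted from the separated molecules, by 0.8 kcal/mol: the two values count as about the same.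

The free energy of activation is the free-energy difference between the saddle point and the starting molecules, the quantity that transition-state theory ties to a rate constant. The harmonic treatment yields a barrier that comes to 28.5 kcal/mol in free energy (harmonic, 1 atm) above the separated molecules at ωB97M-V/def2-TZVP//B3LYP-D3(BJ)/def2-SVP in the gas phase. At B3LYP-D3(BJ)/def2-SVP in the gas phase, free energy (harmonic, 1 atm) in place of electronic energy raises the barrier, counted from the separated molecules, by 12.2 kcal/mol. Treating the low modes separately yields a barrier that comes to 29.3 kcal/mol in free energy (low modes after Grimme, 1 atm) above the separated molecules at ωB97M-V/def2-TZVP//B3LYP-D3(BJ)/def2-SVP in the gas phase. The standard state is the last choice of this kind. With it, the harmonic treatment has a barrier that comes to 26.6 kcal/mol in free energy (harmonic, 1 M) above the separated molecules at ωB97M-V/def2-TZVP//B3LYP-D3(BJ)/def2-SVP in the gas phase. The treatment of low modes then has a barrier that comes to 27.4 kcal/mol in free energy (low modes after Grimme, 1 M) above the separated molecules at ωB97M-V/def2-TZVP//B3LYP-D3(BJ)/def2-SVP in the gas phase. At B3LYP-D3(BJ)/def2-SVP in the gas phase, free energy (low modes after Grimme, 1 M) in place of electronic energy raises the barrier, counted from the separated molecules, by 11.1 kcal/mol.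

The second question concerns the method, with the structures kept as they are. Side by side, the barrier in electronic energy above the separated molecules in the gas phase, always with the saddle point and the minima on both sides as optimised at B3LYP-D3(BJ)/def2-SVP, comes to 13.0 kcal/mol at B3LYP-D3(BJ)/def2-SVP, 11.2 kcal/mol at B3LYP-D3(BJ)/6-31G(d), 14.9 kcal/mol at B3LYP-D3(BJ)/def2-TZVP, 16.6 kcal/mol at ωB97X-D/6-311+G(d,p) and 16.3 kcal/mol at ωB97M-V/def2-TZVP. Taken one at a time, from B3LYP-D3(BJ)/def2-SVP to B3LYP-D3(BJ)/6-31G(d)//B3LYP-D3(BJ)/def2-SVP the barrier, counted from the separated molecules, falls by 1.8 kcal/mol; both barriers are in electronic energy in the gas phase. Next, from B3LYP-D3(BJ)/def2-SVP to B3LYP-D3(BJ)/def2-TZVP//B3LYP-D3(BJ)/def2-SVP the barrier, counted from the separated molecules, rises by 1.9 kcal/mol; both barriers are in electronic energy in the gas phase. Finally, from B3LYP-D3(BJ)/def2-SVP to ωB97X-D/6-311+G(d,p)//B3LYP-D3(BJ)/def2-SVP the barrier, counted from the separated molecules, rises by 3.6 kcal/mol; both barriers are in electronic energy in the gas phase.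

What remains is where the step leads. The path has a reaction energy that comes to -55.1 kcal/mol in electronic energy between the minima at the two ends of the path at ωB97M-V/def2-TZVP//B3LYP-D3(BJ)/def2-SVP in the gas phase. It also has a reaction energy that comes to -52.3 kcal/mol in electronic energy between the minima at the two ends of the path at B3LYP-D3(BJ)/def2-SVP in the gas phase. The two sides show a reaction energy that comes to -58.6 kcal/mol in electronic energy between the separate, relaxed molecules of the two sides at ωB97M-V/def2-TZVP//B3LYP-D3(BJ)/def2-SVP in the gas phase. The blind forecast of -50.0 kcal/mol for the reaction energy in electronic energy between the separate, relaxed molecules of the two sides at ωB97M-V/def2-TZVP//B3LYP-D3(BJ)/def2-SVP in the gas phase turned out 8.6 kcal/mol too high.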